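Bonds to make, bonds to break: you name them by their atom labels, and you read them off the reaction as drawn, `C[O:1][C:3](=O)[N:6]=[C:9]=N>>[H]/N=[C:9](\[N:6]=[C:3]=O)[O:1]C`. In this step a carbon-oxygen bond forms, a carbon-oxygen bond breaks, a carbon-nitrogen single bond becomes a double bond and a carbon-nitrogen double bond becomes a single bond; the steps of its class, steps that start from one molecule, taken from a public data set and computed anew, all share this pattern of bonds between the same elements. Membership goes by the changing bonds and by which of them share an atom, not by what else the molecule bears; the largest member has 9 non-hydrogen atoms.

What is the reactant? It is an open chain, a carbodiimide with a methoxycarbonyl group on one nitrogen and a hydrogen on the other. Start at O1, which carries the methyl group and is bonded to C3. C3 also bears a carbonyl oxygen and is bonded to N6. N6 is joined by a double bond to C9, and C9 has a second double bond, to the terminal nitrogen with its hydrogen.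

Which bonds change? O1-C3 breaks and C9-O1 forms. N6-C3 rises to a double bond, and C9-N6 drops to a single bond. At the saddle point, the reacting atoms O1, C3, N6 and C9 form a ring of four atoms.

And what is new in the product? C3 now belongs to an isocyanate group, with double bonds to N6 and to its oxygen, and C9 bears the methoxy oxygen O1, N6 and the imine nitrogen with its hydrogen.

B3LYP-D3(BJ)/def2-SVP for energies, geometries and harmonic frequencies alike, an ideal gas at 298.15 K and 1 atm; in this class one molecule passes through the saddle point, and barriers count from the minimum at the reactant end of the path. Zero-point energy, thermal enthalpy and entropy all change on the way up; the first two changes, and minus the temperature times the third, make the electronic barrier a free energy of activation. In free energy the barrier of this step reads 35.6 kcal/mol, in electronic energy 35.8 kcal/mol: they differ by the correction, -0.2 kcal/mol. 66 of this class's steps give a median correction of -1.5 kcal/mol; their middle four fifths span -2.9 kcal/mol to -0.5 kcal/mol; the step told here lies over that range. With only the electronic barrier of a further step in hand: take off 1.5 kcal/mol, keep 1.4 kcal/mol as margin; at least four of five counted steps lay inside. Here: 34.3 kcal/mol with the median correction, 35.6 kcal/mol by the calculation: 1.3 kcal/mol apart, inside the margin; the margin is the longer of that range's two sides from the median, so a step beyond the end nearer the median can still lie inside it.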